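What did the forecaster have in hand, and what was missing? It had the drawn reactant `C=C=NCC(C)=O`, the drawn product `CC(=O)CC1=NC1`, and the list of bonds that change. It had no geometry of the saddle point, no energy, no bond order. With the atoms labelled, the step is `C[C:6](=O)[CH2:2]N=[C:5]=[CH2:7]>>C[C:6](=O)[CH2:7][C:5]1=N[CH2:2]1`.

What can be read off the drawing alone? The acetyl carbon C6 is bonded to the methylene carbon C2, which sits on nitrogen. Nitrogen is doubly bonded to C5, and C5 is doubly bonded to the terminal methylene C7. In the product C6 is attached to C7, and C2, C5 and nitrogen make a ring of three atoms. So C2-C6 breaks, C6-C7 forms and C2-C5 forms. The reacting atoms C2, C5, C7 and C6 make a ring of four atoms at the transition state.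

How did the forecaster get from there to numbers? The forecaster reasoned that the cleavage of a carbon-carbon single bond, coupled to two bond formations and to much geometric reorganisation, should make the barrier high. The forecaster thought that the polarity of the cumulated system and the carbonyl group would help somewhat. It expected C2-C6 to be stretched at the transition state but still partly intact, and it expected C2-C5 to stand at about the same distance. The forecaster pictured a cyclic and fairly symmetric arrangement of the reacting carbons. The forecaster judged that bond making and bond breaking would be similarly advanced, so that the transition state should be central.

What has to be known first is whether a saddle point of this kind exists at all. The optimised structure has a single imaginary frequency of 794i cm-1, and the path has a single stage.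

How stretched is the bond that has to go? It starts as C2-C6 at 1.54 Å at the reactant end of the path, and the saddle point shows C2-C6 at 1.97 Å at the transition state. On this distance, the forecast of 2.00 Å for C2-C6 was 0.03 Å too long, which counts as a hit.

Where does the ring-closing contact stand? The calculation finds C2-C5 at 1.81 Å, on its way to C2-C5 at 1.45 Å at the product end of the path. The blind forecast of 2.05 Å for C2-C5 at the transition state was 0.24 Å too long.

Lengths say only part of how far a bond has come, and a second measure is needed. A word on it: by bond order is meant the Wiberg bond order in the IAO basis, by charge the IAO charge, at B3LYP-D3(BJ)/def2-SVP. Bond by bond, C2-C6 stands at 47% of its change in bond order at the transition state, C2-C5 stands at 33% of its change in bond order, and C6-C7 stands at 62% of its change in bond order. Over all of them, the three forming and breaking bonds have made 47% of their change in bond order on average. As to the place of the saddle point on the path, the blind forecast that the transition state would be central holds: this is a central transition state.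

How high is the climb? The convention comes first: unless something else is named, an energy here is an electronic energy at ωB97M-V/def2-TZVP on geometries from B3LYP-D3(BJ)/def2-SVP in the gas phase, and a barrier is counted from the minimum at the reactant end of the path. The two ends of the step are separated by a reaction energy of 7.3 kcal/mol in electronic energy between the minima at the two ends of the path at ωB97M-V/def2-TZVP//B3LYP-D3(BJ)/def2-SVP in the gas phase. The saddle point itself stands behind a barrier in electronic energy above the minimum at the reactant end of the path at ωB97M-V/def2-TZVP//B3LYP-D3(BJ)/def2-SVP in the gas phase that comes to 70.3 kcal/mol. For that height, the blind forecast of 45.0 kcal/mol for the barrier in electronic energy above the minimum at the reactant end of the path at ωB97M-V/def2-TZVP//B3LYP-D3(BJ)/def2-SVP in the gas phase was 25.3 kcal/mol too low.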